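The methoxymethyl member: `COC[C:8](=[C:9]=[O:1])[C:5](C)=[O:10].FC(F)(F)[CH:7]=[O:2]>>COC[C:8]1=[C:5](C)[O:10][C@H:7](C(F)(F)F)[O:2][C:9]1=[O:1]`

The cyanomethyl member: `C[C:5](=[O:10])[C:8](CC#N)=[C:9]=[O:1].FC(F)(F)[CH:7]=[O:2]>>C[C:5]1=[C:8](CC#N)[C:9](=[O:1])[O:2][C@@H:7](C(F)(F)F)[O:10]1`

Taken from left to right as drawn, each of the two reactions is a [4+2] cycloaddition of an alpha-oxoketene with a carbonyl compound to a 1,3-dioxin-4-one.

One change separates the two structures: the group on C8 is methoxymethyl in the methoxymethyl member and cyanomethyl in the cyanomethyl member. The rest of these notes on the drawing goes for both members. The left-hand side has two separate molecules. One is the alpha-oxoketene: C8 is double-bonded to C9, C9 is double-bonded to O1, and C8 also carries C5, which has a methyl group and a double bond to O10. The other is an aldehyde, with C7 double-bonded to O2 and a trifluoromethyl group on C7. The right-hand side has one molecule, with a six-membered ring running C8, C9, O2, C7, O10, C5 and back to C8. Two bonds form: O10-C7 and C9-O2. No bond breaks. C5-C8 rises to a double bond. O10-C5 drops to a single bond, C8-C9 drops to a single bond, and C7-O2 drops to a single bond. The changed group is attached to C8 through its methylene carbon on both sides. C8 is itself an atom whose bonds change, and on the right-hand side it is a ring atom, so that methylene carbon stands right next to the ring. Behind it come the methoxy oxygen of the one member and the cyano carbon of the other, each two bonds from C8.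

Reaction energies are ranked with their signs, the more negative being the lower, and not ranked at 1.0 kcal/mol or less apart; the four numbers rest on the structures optimised in the gas phase; either member's reaction energy is a difference between the separate, relaxed molecules of the two sides: right-hand side less left-hand side; the four reaction energies are electronic energies, computed at B3LYP-D3(BJ)/def2-SVP. In the gas phase, -36.8 kcal/mol is computed as the reaction energy of the methoxymethyl member, -37.5 kcal/mol as that of the cyanomethyl member, 0.7 kcal/mol from each other: no lower member is named. The reaction energies in a conductor-like polarizable continuum model of acetonitrile are -34.7 kcal/mol (the methoxymethyl member) and -35.9 kcal/mol (the cyanomethyl member); the two differ by 1.2 kcal/mol, with the cyanomethyl member the lower. On paper, the cyanomethyl member's reaction forwards and the methoxymethyl member's backwards add up to an exchange, whose energy is the cyanomethyl member's reaction energy less the methoxymethyl member's. As the medium changes, the methoxymethyl member's reaction energy shifts by +2.1 kcal/mol, the cyanomethyl member's by +1.6 kcal/mol: the difference goes from -0.7 kcal/mol to -1.2 kcal/mol, a change of 0.5 kcal/mol. In this class, where 824 pairs of 468 reactions are counted, a pair's difference changes by a median of 0.5 kcal/mol, against 1.7 kcal/mol for a reaction energy alone, both as sizes; in eight pairs out of ten the change is 1.1 kcal/mol or less; a lower member can be named in the gas phase in 551 pairs: in the conductor-like model of acetonitrile the same member is lower in 502, the other in 1, and the call is too close in 48; the pairs counted for the class include this pair. Looking ahead to the next pair of this class, no correction is applied: the difference in the gas phase is taken over in the conductor-like model of acetonitrile, and eight times out of ten that misses by 1.1 kcal/mol or less; of the 551 ranked pairs the ranking survives in 502; one reaction energy alone shifts by 1.7 kcal/mol in the median, at least double the 0.5 kcal/mol of a difference; agreement between the two settings is counted; the accuracy of the continuum model is a separate matter. For this pair the rule is off by 0.5 kcal/mol, a miss within the 1.1 kcal/mol that covers eight pairs in ten; in the gas phase no lower member can be named, while in the conductor-like model of acetonitrile the cyanomethyl member lies lower.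

How often such an estimate holds was counted on some computed cases of the class; for further cases it may hold less often.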